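`C/[CH:5]=[C:9](/C)N.N[NH:1][CH3:2]`

Which atoms change partners when C2-C5 and N1-C9 are made and C2-N1 is broken in `C/[CH:5]=[C:9](/C)N.N[NH:1][CH3:2]>>C[CH:5]([C:9](C)(N)[NH:1]N)[CH3:2]`? The bonds that change in this step: a carbon-carbon bond forms, a carbon-nitrogen bond forms, a carbon-nitrogen bond breaks and a carbon-carbon double bond becomes a single bond; the members of its class, steps that start from two molecules, drawn from a public data set and recomputed here, share this pattern. Membership goes by the changing bonds and by which of them share an atom, not by what else the molecules bear; the largest member has 10 non-hydrogen atoms. One reactant, `C/[CH:5]=[C:9](/C)N`, is an enamine with its double bond between C5 and C9. C5 carries a methyl group and a hydrogen, and C9 carries a methyl group and an amino group. The other reactant, `N[NH:1][CH3:2]`, is methylhydrazine: its N1 carries a hydrogen, an amino group and the methyl carbon C2. Neither reactant bears a formal charge. C2-N1 breaks, and each carbon of the double bond takes up one new partner: C5 is joined to the methyl carbon C2 as C2-C5 forms, and C9 is joined to the nitrogen N1 as N1-C9 forms. C9-C5 drops to a single bond. At the saddle point, C2, C5, C9 and N1 make up a ring of four atoms. In the product, `C[CH:5]([C:9](C)(N)[NH:1]N)[CH3:2]`, C5 bears two methyl groups, a hydrogen and C9, while C9 bears a methyl group, an amino group, C5 and N1, and N1 bears C9, a hydrogen and an amino group. Electronic energies in the gas phase, barriers from the separated molecules; both levels on geometries from B3LYP-D3(BJ)/def2-SVP. At B3LYP/def2-SVP this step's barrier is 83.7 kcal/mol, at B3LYP-D3(BJ)/def2-SVP 75.5 kcal/mol: a move by -8.2 kcal/mol. For that change the class's median is -7.1 kcal/mol over 217 steps computed alike; eight of ten lie between -9.3 kcal/mol and -5.9 kcal/mol; this step lies inside that span. For a next step computed alike expect the barrier at B3LYP-D3(BJ)/def2-SVP within 2.2 kcal/mol of its barrier at B3LYP/def2-SVP plus the class's median: of the steps counted, eight of ten or more bear that out. If nothing is added, this step's barrier at B3LYP/def2-SVP is 8.2 kcal/mol off the one at B3LYP-D3(BJ)/def2-SVP; the sum with the median, 76.6 kcal/mol, is 1.1 kcal/mol off, within the allowance. This step is itself among the 217 steps counted.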